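`FC(c1c[cH:10][c:2](-[c:1]2[n:5]cc([n:8][c:3]2-[c:4]2[c:9](cnc[cH:7]2)[Cl:11])N2CCC(CC2)NC(=O)C)cc1)(F)F`

How high is the barrier when the rings joined at C3-C4 turn past each other? Here is the molecule on our board: `FC(c1c[cH:10][c:2](-[c:1]2[n:5]cc([n:8][c:3]2-[c:4]2[c:9](cnc[cH:7]2)[Cl:11])N2CCC(CC2)NC(=O)C)cc1)(F)F` We read a pyrazine ring at its centre. C1 carries a trifluoromethylphenyl ring through C1-C2, C3 carries a chloropyridine through C3-C4, and a ring carbon beyond N8 holds the nitrogen of an acetamidopiperidine. C3-C4 is our moving part. What happens here is a biaryl-type turn through the plane. We take every geometry and energy along this path from one calculation. Both energies and geometries are those of a neural network potential named OrbMol v2. Now we label the edges around the moving bond. Of the four atoms beside the axis, C1 bears an aryl ring, N8 is bare, C9 bears a chlorine and C7 bears a hydrogen. In the flat form C1 lines up with C7, and N8 with C9. Only this passage was computed, not the one that brings C1 past C9.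

The forecaster weighed the unbalanced sides of the axis and judged this flat passage the kinder one, with large chlorine meeting small nitrogen and small H7 meeting the substituted carbon. Even so, the forecaster did not think it cheap: chlorine sat near N8, and its electron density repelled the nitrogen lone pair, while H7 pushed into the ipso carbon C2. The aryl ring on C1 had to turn almost perpendicular and splay outward, as in a crowded terphenyl. The forecaster credited only a little return from conjugation between the electron-poor rings, and some relief from angle opening at C3 and C4. Adding the chlorine contact to the costlier hydrogen contact gave the forecaster a moderate barrier. For the start, the forecaster reasoned that the chlorine and the neighbouring aryl ring held the pyridine well out of the pyrazine plane, yet short of perpendicular, as N8 left room and some conjugation remained.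

Now we walk the path on the board. The potential was fitted to ωB97M-V/def2-TZVPD. We track the rings first. The angle between the two ring planes goes from about 70° at the outset to 6° at the top and to about 65° at the finish. On the twist at the start the forecaster gave 60°, which is about 10° too narrow. The torsion angle C1-C3-C4-C9 measures -172° at the top. C1-C2 turns as well on the way. Next we write down the contacts. At the top, where C1 meets C7, C2···H7 is down to 2.20 Å. On the edge where N8 faces C9, the closest contact at the top is N8···Cl11 at 2.88 Å. Then we check the frame around the axis. C3-C4 is 1.49 Å at the outset, 1.50 Å at the top and 1.49 Å at the finish. The angle C3-C4-C9 passes from 122° at the outset to 125° at the top and to 123° at the finish. We turn to the energy. Barriers count from the starting minimum, in gas-phase electronic energy. The path climbs to a barrier of 12.8 kcal/mol. The path was followed from one starting conformer. The end minus the start comes to 0.6 kcal/mol, and the two count as level. Setting the forecast beside this, for the barrier the forecast stood at 7.0 kcal/mol, 5.8 kcal/mol too low.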